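`[CuH:1]<-1(<-[C:5]2N(c3c(cc(cc3C)C)C)C=CN2c2c(C)cc(C)cc2C)<-[CH:4](Cn2c(n3c(CCC)nc(Br)c3c(n2)Br)=O)=[CH2:2]1`

Cu1 carries three things we care about: H1, the alkene carbons C4 and C2, and the ring carbon C5. Let us put the whole step on the board. `[CuH:1]<-1(<-[C:5]2N(c3c(cc(cc3C)C)C)C=CN2c2c(C)cc(C)cc2C)<-[CH:4](Cn2c(n3c(CCC)nc(Br)c3c(n2)Br)=O)=[CH2:2]1>>[Cu:1]([C@@H:4]([CH3:2])Cn1nc(Br)c2c(Br)nc(n2c1=O)CCC)<-[C:5]1N(c2c(C)cc(C)cc2C)C=CN1c1c(C)cc(cc1C)C`. Arrows mark atoms through which ligands lend electrons to the metal, and neighbouring carbons with arrows are held side-on as one unit. At the start Cu1 holds a dimesityl imidazolylidene carbene. The alkene belongs to the substrate: C2 is its methylene end, and C4 leads on to a brominated fused ring system with a propyl group. The step is the shift of a hydride from copper to the end carbon of a bound alkene. In the drawing C2-H1 forms, and Cu1-H1 and Cu1-C2 break. On the right of the board, Cu1 is bonded to C4, C2 has become a methyl carbon, and C5 stays on Cu1 from start to end.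

Several things remain open on the board. Which end of the alkene takes H1? Which spin state do we assign? Does any other group of the substrate get a turn? At the saddle point, has Cu1 let go of C2 yet? What does the climb cost, and where does the step end?

We take these in order. The drawing fixed the direction of addition, the calculation did not choose it, and the direction that puts Cu1 on C2 is not covered here. The complex was treated as a singlet throughout. No other reactive group of the molecule was tested. Just this step of the cycle was calculated.

Now we turn to the shape, and we start with where the numbers stand. The origin of both geometries and energies is a neural network potential named OrbMol v2; OrbMol v2 approximates ωB97M-V/def2-TZVPD, and a small network trained at that level on similar steps corrected geometries and energies alike. We follow the migrating hydrogen first. Cu1-H1 goes from 1.57 Å in the reactant form to 1.60 Å at the saddle, and C2-H1 is 1.59 Å in the transition structure. Next we look at the metal and the alkene end. Cu1-C2 is 2.01 Å both in the reactant form and at the transition state. Then we check the alkene link itself. In the reactant form C4-C2 is 1.38 Å, at the saddle point 1.45 Å. We finish the saddle with the carbene. Cu1-C5 reads 1.92 Å at the transition state. No bond lengths are given for the end, as too few were checked.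

We close with the energies. Gas-phase electronic energy is meant, counted from the starting minimum. The step costs us a climb of 9.8 kcal/mol to the saddle point. The path began from one initial conformer. On the far side of the saddle we write down the last entry. The second minimum sits 23.9 kcal/mol below the first. Zero-point energy is not part of the electronic energies, and a hydrogen moves in this step.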